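Student: In `CCO[C@H]1C[C@H]1C`, how does a molecule of hydrogen leave from two neighbouring carbons, and what does the path look like on the way?

Tutor: Let us begin with what the drawing tells us. The labelled reactant is `CCO[C@H]1C[C@H:7]1[CH3:4]`. It holds a ring of three carbons. One ring carbon carries an ethoxy group. The ring carbon C7 carries the hydrogen H7 and a methyl group, whose carbon is C4. H4 is one of the hydrogens on C4. The remaining ring carbon is a methylene that links the other two.

Now the products: `CCO[C@H]1C[C:7]1=[CH2:4]` and `[H][H]`. The ring of three carbons and the ethoxy group are still there, so the change is confined to C7, C4 and their two hydrogens. C7-H7 breaks. C4-H4 breaks. H7-H4 forms, and that new bond is the hydrogen molecule. C7-C4 rises to a double bond, which stands outside the ring. The four reacting atoms, H4, C4, C7 and H7, make up a ring of four atoms at the transition state.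

The drawing leaves several things open. How high is the barrier? Where on the path does the transition state lie? Do the bonds change in a single sweep, or in separate phases? And at the top, how far has the new bond between the hydrogens come, set against the two bonds that are being given up?

Two conventions are needed for the walk. For the energies, barriers are counted from the minimum at the reactant end of the path; unless something else is named they are given in electronic energy, in the gas phase, at B3LYP-D3(BJ)/def2-SVP. For the bonds, charges are IAO charges and bond orders are Wiberg bond orders in the IAO basis.

We set out from the reactant end and look at the two hydrogens and the carbons that hold them. The calculation gives that at 5% of the stretch of the path in which the bonds change the electronic energy at B3LYP-D3(BJ)/def2-SVP in the gas phase is 65.5 kcal/mol above the minimum at the reactant end of the path, with H7-H4 at 1.58 Å (bond order 0.00), C7-H7 at 1.25 Å (0.89), C4-H4 at 1.17 Å (0.83).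

Next, the top itself. The calculation places it as follows: the transition state comes at 46% of the stretch of the path in which the bonds change. In terms of the bonds, judged by how far the bond changes have come, the transition state is central. The climb comes out as a 121.9 kcal/mol barrier in electronic energy above the minimum at the reactant end of the path at B3LYP-D3(BJ)/def2-SVP in the gas phase. With a second functional on the same geometry the calculation gives a 126.4 kcal/mol barrier in electronic energy above the minimum at the reactant end of the path at ωB97M-V/def2-TZVP//B3LYP-D3(BJ)/def2-SVP in the gas phase.

What about the manner of the change? By the calculation, along the path the bonds change in one stage.

Now your question on the hydrogens at the top. For the ring carbon's hydrogen, C7-H7 is further along than H7-H4 at the transition state. For the methyl hydrogen, at the transition state, H7-H4 is less advanced than C4-H4.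

Each bond also has a midpoint of its own on the path. By the calculation, C4-H4 is half changed at 31% of the stretch of the path in which the bonds change, and C7-H7 is half changed at 37% of that stretch. For the hydrogen molecule, H7-H4 is half changed at 66% of that stretch.

Finally, step just beyond the top and look again at the same three distances, with an eye on the gap between H7 and H4 and on what each carbon still holds. The calculation gives that at 49% of the stretch of the path in which the bonds change the electronic energy at B3LYP-D3(BJ)/def2-SVP in the gas phase is 121.5 kcal/mol above the minimum at the reactant end of the path, with H7-H4 at 1.12 Å (bond order 0.20), C7-H7 at 1.61 Å (0.23), C4-H4 at 1.59 Å (0.15).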